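To run `N/[CH:2]=[CH:9]/C[NH:4][CH:3]=O>>N[CH:2]([CH:3]=O)[CH:9]1C[NH:4]1`, you have to make C3-C2 and N4-C9 and break N4-C3. The class of this step gathers steps that start from one molecule, drawn from two public data sets and recomputed alike, in each of which, as here, a carbon-carbon bond forms, a carbon-nitrogen bond forms, a carbon-nitrogen bond breaks and a carbon-carbon double bond becomes a single bond. The sorting looks at the changing bonds and at which of them share an atom, at nothing beyond in the molecule; the members hold up to 10 non-hydrogen atoms.

What are you looking at in the reactant? It is an open chain, and you can read it from the left. An amino group sits on C2, which also carries one hydrogen and is double-bonded to C9. C9 carries one hydrogen and a methylene group, and that methylene group leads on to N4. What is N4? It is the nitrogen of a formamide group: it bears one hydrogen and the formyl carbon C3, and C3 has its own hydrogen and a doubly bonded oxygen.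

Where does the formyl carbon end up? On C2, the end of the double bond that holds the amino group. N4 then bonds to the other end, C9, and C2-C9 drops to a single bond. At the saddle point, the reacting atoms C2, C3, N4 and C9 form a ring of four atoms.

What is new in the product? It is an aziridine, a three-membered ring of C9, N4 and the methylene carbon, with N4 bearing a hydrogen. C9 links that ring to C2, and C2 now bears the amino group, the formyl group and one hydrogen.

Barriers from the minimum at the reactant end of the path, in electronic energy, in the gas phase, on geometries optimised at B3LYP-D3(BJ)/def2-SVP. -1.2 kcal/mol: by so much this step's barrier moves from B3LYP/def2-SVP, 81.7 kcal/mol, to B3LYP-D3(BJ)/def2-SVP, 80.5 kcal/mol. Among the 182 steps of its class computed alike the median move is -0.7 kcal/mol; between -1.8 kcal/mol and +0.2 kcal/mol lie eight of ten: this step lies inside that span. The class's median move, -0.7 kcal/mol, is smaller than the allowance: on a next step of this class computed alike it is the allowance that counts: 1.1 kcal/mol around the barrier at B3LYP/def2-SVP with the median added, as in eight of ten or more of these steps. Taken as it is, this step's barrier at B3LYP/def2-SVP misses the one at B3LYP-D3(BJ)/def2-SVP by 1.2 kcal/mol; once the median is added the distance is 0.5 kcal/mol (the sum: 81.0 kcal/mol): within the allowance. This step is one of the 182 steps counted.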